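Student: When somebody quotes "the barrier" for this cycloaddition, which number is meant?

Tutor: Let us start with the structures. In `Clc1ccccc1[C:9]#[N+:1][O-:8]` the carbon C9 carries a phenyl ring with a chlorine next to the point of attachment, and C9, N1 and O8 follow one another in a chain, with a formal positive charge on N1 and a negative one on O8. In `O=C[C:3](Cl)=[CH2:6]` the carbon C3 carries a chlorine and the aldehyde group, while C6 is a plain methylene end. C9-C6 forms and O8-C3 forms, and the result is the five-membered ring of `O=C[C@@:3]1(Cl)[O:8][N:1]=[C:9](c2ccccc2Cl)[CH2:6]1`. At the saddle point the reacting atoms form a ring of five atoms, and the aldehyde group is s-cis to the reacting C3-C6 double bond.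

The forecaster reasoned that the aldehyde group and the chlorine on C3 pull the empty orbital of the alkene down, so that its gap to the orbitals of the other partner should be small. It thought that the chlorine on the phenyl ring would hamper the approach somewhat. The forecaster assumed that the s-cis form of the enal would cost a little energy, which it expected to be folded into the climb. For the reaction energy it reasoned that two pi bonds would be traded for two sigma bonds, and it expected the gain to be tempered by the lost conjugation of alkene and aldehyde.

Before any energy, the convention: the level is ωB97M-V/def2-TZVP//B3LYP-D3(BJ)/def2-SVP in the gas phase and the energies are given in electronic energy, unless something else is named; a barrier is counted from the separated molecules. For the saddle point the calculation finds an 11.2 kcal/mol barrier in electronic energy above the separated molecules at ωB97M-V/def2-TZVP//B3LYP-D3(BJ)/def2-SVP in the gas phase. The blind forecast of 12.5 kcal/mol for the barrier in electronic energy above the separated molecules at ωB97M-V/def2-TZVP//B3LYP-D3(BJ)/def2-SVP in the gas phase came out 1.3 kcal/mol too high, which counts as a hit. On the energy of the whole step, the blind forecast of -40.0 kcal/mol for the reaction energy in electronic energy between the separate, relaxed molecules of the two sides at ωB97M-V/def2-TZVP//B3LYP-D3(BJ)/def2-SVP in the gas phase came out 9.3 kcal/mol too high.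

Now keep the saddle point and change only the kind of energy. With the vibrations at rest included, going from electronic energy to electronic energy with zero-point energy at B3LYP-D3(BJ)/def2-SVP in the gas phase moves the barrier, counted from the separated molecules, by 0.8 kcal/mol, which counts as about the same. One kind further, going from electronic energy to enthalpy at B3LYP-D3(BJ)/def2-SVP in the gas phase moves the barrier, counted from the separated molecules, by 0.4 kcal/mol, which counts as about the same. The free energy is another matter: going from electronic energy to free energy (harmonic, 1 atm) at B3LYP-D3(BJ)/def2-SVP in the gas phase raises the barrier, counted from the separated molecules, by 13.5 kcal/mol. With the soft vibrations treated differently, the same saddle point shows a 25.7 kcal/mol barrier in free energy (low modes after Grimme, 1 atm) above the separated molecules at ωB97M-V/def2-TZVP//B3LYP-D3(BJ)/def2-SVP in the gas phase. The standard state of a free energy is the agreed concentration or pressure at which every species is counted, and for dissolved species it is a concentration of one mole per litre. Referred to that concentration, the step has a 23.8 kcal/mol barrier in free energy (low modes after Grimme, 1 M) above the separated molecules at ωB97M-V/def2-TZVP//B3LYP-D3(BJ)/def2-SVP in the gas phase.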